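The reactant `C[C:4]1=[C:6](O)[C:3](C)(O)[C:7]1=O` is a ring of four carbon atoms. C7 is the carbonyl carbon. C3 is the saturated ring atom and carries a methyl group and a hydroxyl group. C6 carries a second hydroxyl group, and C4 carries a methyl group. The ring double bond is drawn between C4 and C6.

Which bonds must change to reach `C[C:4](=[C:7]=O)/[C:6](O)=[C:3](\C)O`? C3-C7 breaks, and the ring opens into a chain. C3-C6 rises to a double bond, C6-C4 drops to a single bond, and C7-C4 rises to a double bond. C7 then stands between C4 and its oxygen atom with a double bond on either side. The reacting atoms make up a ring of four atoms at the transition state.

How many stages would such an opening need? The forecaster reasoned that the electrons simply cycle around the ring and that no other bond is made or broken. It reasoned that the cleavage and the change at C3 and C7 would run as one continuous motion, so that no intermediate and no plateau should appear.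

Where on the path should the top lie? The forecaster argued that opening the small ring would drive the step while the cumulated product end would be a fairly unstable group. The two ends of the path were expected to lie close in energy, and the top was expected near the middle.

How high should the top be? The forecaster thought that the lone pair of the hydroxyl group on C3 would push electron density into the breaking bond. It reasoned that the hydroxyl group on C6 would stabilise the emerging double bond and that the methyl group on C4 would help mildly. The forecaster concluded that the climb should come out somewhat below that of the unsubstituted ring.

Now the path itself, with two conventions stated beforehand: barriers are counted from the minimum at the reactant end of the path; unless something else is named they are given in electronic energy, in the gas phase, at B3LYP-D3(BJ)/def2-SVP; bond orders are Wiberg bond orders in the IAO basis.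

The bond to watch is the one between the saturated carbon and the carbonyl carbon. The calculation gives a starting picture: at 1% of the stretch of the path in which the bonds change the electronic energy at B3LYP-D3(BJ)/def2-SVP in the gas phase is 7.5 kcal/mol above the minimum at the reactant end of the path, with C3-C7 at 1.63 Å (bond order 0.82).

What does the same bond look like near the top? There, at 50% of that stretch the energy is 23.6 kcal/mol, with C3-C7 at 2.09 Å (bond order 0.39).

Where does the transition state lie? By the calculation, the transition state lies at 51% of the stretch of the path in which the bonds change. On its position: the blind forecast that the transition state would be central holds: judged by how far the bond changes have come, the transition state is central.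

How many stages does the path have? On its shape: the forecast that the path would run in one stage holds: the path runs in one stage.

How high is the top? The calculation gives a barrier of 23.6 kcal/mol in electronic energy above the minimum at the reactant end of the path at B3LYP-D3(BJ)/def2-SVP in the gas phase. With the energy taken anew on the same geometries, it gives a barrier of 28.3 kcal/mol in electronic energy above the minimum at the reactant end of the path at ωB97M-V/def2-TZVP//B3LYP-D3(BJ)/def2-SVP in the gas phase. On the height at the level of the geometry: the blind forecast of 28.0 kcal/mol for the barrier in electronic energy above the minimum at the reactant end of the path at B3LYP-D3(BJ)/def2-SVP in the gas phase was 4.4 kcal/mol too high.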